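Put yourself in the seat of somebody who has only the drawings. The forecaster thought at once of a six-membered transfer in which a methyl group and a hydrogen change hands between the two molecules. Here is what it had before it: `[O:1]=[CH2:3].C=C(C)[C:9](O)([OH:4])[CH3:2]>>C=C(C)[C:9](O)=[O:4].[OH:1][CH2:3][CH3:2]`.

Read the drawings with me. The one reactant is `[O:1]=[CH2:3]`, and its only heavy atoms are O1 and C3. The other reactant is `C=C(C)[C:9](O)([OH:4])[CH3:2]`. In it C9 carries the methyl carbon C2, the oxygen O4 with its hydrogen H4, a second hydroxyl group and the isopropenyl group. Which bonds change? C3-C2 forms and O1-H4 forms. C2-C9 breaks and H4-O4 breaks. In the drawings C9-O4 rises to a double bond and C3-O1 drops to a single bond. The products are the acid `C=C(C)C(=O)O` and the alcohol `CCO`.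

Now the reasoning toward the barrier. The forecaster argued that the methyl carbon would have to bridge two carbons with poor overlap. It reasoned that nothing on the methyl group could stabilise such a carbon. The remaining hydroxyl group and the growing carbonyl should help to push the methyl group off, in the forecaster's view. The forecaster judged that alkyl transfers of this kind would nonetheless be costly. It thought that attraction between the two partners would take something off the figure.

What about the geometry? The forecaster pictured the methyl carbon roughly in the middle between C9 and C3, and it expected both partial carbon-carbon bonds to be stretched. The hydrogen transfer was thought to be the easy part. The forecaster reasoned that O1 would pull at H4 as the methyl group attacks C3, and that O4 would give H4 up more readily as C9 lets its methyl group go. It expected H4 to be roughly shared, with the old bond to O4 stretched only somewhat. With the heavy atoms in the middle and the hydrogen partly shared, the forecaster concluded that the transition state would be central.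

The saddle point and the energies are the RGD1 data set's: electronic energies at B3LYP-D3/TZVP in the gas phase, each side as the set optimised it, each molecule on its own. The set assigned the saddle point to this reaction with a trained classifier and reports no path followed from it at a DFT level. Bond orders (Wiberg, IAO basis) and IAO charges are ours, at B3LYP-D3(BJ)/def2-SVP on the set's geometries.

Look at the saddle point, where the reacting atoms form a ring of six atoms. Where does the methyl carbon sit with respect to its new partner? The optimised structure has C3-C2 at 2.32 Å at the transition state. On this new carbon-carbon contact: the forecast of 2.15 Å for C3-C2 is 0.17 Å shorter than the calculated value. The old contact of the methyl carbon comes out with C2-C9 at 2.38 Å.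

And the hydrogen? You find H4-O4 at 1.06 Å and O1-H4 at 1.39 Å. The forecast of 1.15 Å for H4-O4 is 0.09 Å longer than the calculated value and counts as a hit.

Lengths are one measure; bond orders are another. For the two bonds that break, the bond order of C2-C9 at the transition state, 0.36, is smaller than that of H4-O4, 0.59. For the two that form, the bond order of O1-H4 at the transition state, 0.26, is smaller than that of C3-C2, 0.34. The two carbon-oxygen bonds show a bond order of 1.24 for C9-O4 at the transition state and a bond order of 1.57 for C3-O1.

How far has each bond come between the reactant picture and the product picture? For the methyl carbon, C2-C9 stands at 63% of its change in bond order at the transition state, and C3-C2 stands at 33% of its change in bond order. For the hydrogen, H4-O4 stands at 31% of its change in bond order, and O1-H4 stands at 30% of its change in bond order. Over the whole set, the four forming and breaking bonds have made 39% of their change in bond order on average. The spread among them is expressed by a synchronicity of 0.80 at the transition state. As to the position of the saddle point, the blind forecast that the transition state would be central does not hold: the saddle point is early.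

Now the energies. The balance of the two sides is a reaction energy of -22.6 kcal/mol. For the back reaction the calculation finds a reverse barrier of 75.7 kcal/mol above the separate products. How high is the forward climb? It comes out as a 53.1 kcal/mol barrier above the separate reactants. Against that figure, the blind forecast of 60.0 kcal/mol for the barrier lies 6.9 kcal/mol over the calculated value. A second calculation, at the more reliable ωB97M-V/def2-TZVP//B3LYP-D3(BJ)/def2-SVP and with each molecule at its lowest located minimum, gives this step a forward barrier of 60.6 kcal/mol.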